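Two molecules meet here. The ring of `CC(=O)N[c:2]1[cH:3][cH:1][cH:5]o1` carries an acetamido group on C2, joined through its nitrogen, and a plain hydrogen on C5, and these two carbons flank the ring oxygen. The aldehyde `[O:6]=[CH:4]C(F)F` has a difluoromethyl group on its carbonyl carbon C4, and O6 is the carbonyl oxygen.

Which atoms can join? The drawn reactions use C2 and C5 of the ring and both ends of the carbonyl, in two pairings. In the meta pairing, drawn as `CC(=O)N[c:2]1o[cH:5][cH:1][cH:3]1.FC(F)[CH:4]=[O:6]>>CC(=O)N[C@@:2]12O[C@@H:5]([CH:1]=[CH:3]1)[C@H:4](C(F)F)[O:6]2`, C5-C4 forms and C2-O6 forms. In the ortho pairing, drawn as `CC(=O)N[c:2]1o[cH:5][cH:1][cH:3]1.FC(F)[CH:4]=[O:6]>>CC(=O)N[C@@:2]12O[C@@H:5]([CH:1]=[CH:3]1)[O:6][C@@H:4]2C(F)F`, C2-C4 forms and C5-O6 forms. In both pairings C1-C3 rises to a double bond, while C4-O6, C1-C5 and C2-C3 drop to single bonds. The reacting atoms form a ring of six atoms at the transition state. Each pairing comes in an exo and an endo form, four paths in all: exo meta, exo ortho, endo meta and endo ortho.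

What could be guessed from the structures alone? The forecaster reasoned that the nitrogen lone pair would push density through the ring onto C5. It reasoned that the two fluorines would make C4 the electrophilic end of the aldehyde. The forecaster judged that C5 and C4 would be the best-matched pair, with O6 then closing onto C2. The forecaster expected that both meta paths would lie below both ortho paths. The forecaster thought that the fluorines would be repelled by the ring in the endo forms. The forecaster expected that each exo path would lie below its endo partner.

What follows is electronic energy at ωB97M-V/def2-TZVP on geometries from B3LYP-D3(BJ)/def2-SVP in the gas phase, with each barrier counted from the separated molecules, wherever nothing else is named. The blind forecast that the barriers would rise in the order the exo meta path, the endo meta path, the exo ortho path and the endo ortho path does not hold: in rising order of the barrier in electronic energy above the separated molecules at ωB97M-V/def2-TZVP//B3LYP-D3(BJ)/def2-SVP in the gas phase: the endo meta path, 10.1 kcal/mol, and the exo meta path, 11.0 kcal/mol, about the same; the endo ortho path, 16.3 kcal/mol; the exo ortho path, 17.7 kcal/mol.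

Now the two meta paths. The barrier in electronic energy above the separated molecules at ωB97M-V/def2-TZVP//B3LYP-D3(BJ)/def2-SVP in the gas phase of the exo meta path and that of the endo meta path lie 0.9 kcal/mol apart, which counts as about the same. For this pair, the endo meta path and the exo meta path lie too close to name a winner. Across the pairings, the barrier in electronic energy above the separated molecules at ωB97M-V/def2-TZVP//B3LYP-D3(BJ)/def2-SVP in the gas phase of the endo ortho path lies 6.2 kcal/mol above that of the endo meta path. The exo ortho path comes in here too: the barrier in electronic energy above the separated molecules at ωB97M-V/def2-TZVP//B3LYP-D3(BJ)/def2-SVP in the gas phase of the endo meta path lies 7.6 kcal/mol below that of the exo ortho path.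

What do the saddle points look like? Bond orders are Wiberg bond orders in the IAO basis and charges are IAO charges, at B3LYP-D3(BJ)/def2-SVP. The transition state is central in all four paths. In the meta pairing, C5-C4 has covered 66% of the way to its product bond order at the transition state of the exo meta path, and C2-O6 has covered 28% of the way to its product bond order. At the transition state of the exo meta path, C5-C4 is further along than C2-O6. C5-C4 has covered 69% of the way to its product bond order at the transition state of the endo meta path, and C2-O6 has covered 31% of the way to its product bond order.

In the ortho pairing, C2-C4 has covered 60% of the way to its product bond order at the transition state of the exo ortho path, and C5-O6 has covered 42% of the way to its product bond order. C2-C4 has covered 63% of the way to its product bond order at the transition state of the endo ortho path, and C5-O6 has covered 39% of the way to its product bond order. C2-C4 is further along than C5-O6 at the transition state of the endo ortho path.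

Now the charges at the transition states. At the carbonyl carbon, in rising order of the charge on C4 at the transition state: the exo ortho path, 0.07 e; the endo meta path, 0.10 e, and the endo ortho path, 0.10 e, and the exo meta path, 0.11 e, about the same. On the ring carbons, the calculation finds 0.40 e on C2 at the transition state of the exo meta path beside 0.03 e on C5. The exo ortho path has 0.27 e on C2 at the transition state of the exo ortho path beside 0.18 e on C5. At the carbonyl oxygen, in rising order of the charge on O6 at the transition state: the endo meta path, -0.55 e, and the exo meta path, -0.55 e, about the same; the endo ortho path, -0.49 e, and the exo ortho path, -0.48 e, about the same.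

Does the charge on O6 go along with the barrier here?

Among the four paths, in every pair that differs in both, the lower barrier in electronic energy above the separated molecules at ωB97M-V/def2-TZVP//B3LYP-D3(BJ)/def2-SVP in the gas phase goes with the more negative charge on O6 at the transition state; in one further pair the barrier differs though that charge does not.

Now the reaction energies. In rising order of the reaction energy in electronic energy between the separate, relaxed molecules of the two sides at ωB97M-V/def2-TZVP//B3LYP-D3(BJ)/def2-SVP in the gas phase: the exo meta path, -8.9 kcal/mol, and the endo meta path, -8.1 kcal/mol, about the same; the exo ortho path, -5.6 kcal/mol, and the endo ortho path, -5.3 kcal/mol, about the same.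

Does the reaction energy go along with the barrier here?

Among the four paths, in every pair that differs in both, the lower barrier in electronic energy above the separated molecules at ωB97M-V/def2-TZVP//B3LYP-D3(BJ)/def2-SVP in the gas phase goes with the lower reaction energy between the separate, relaxed molecules of the two sides; in one further pair the barrier differs though the reaction energy does not.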